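The methyl member: `C[C:1]#[N+:2][CH2-:9].C[C:4]1=[CH:3]C1>>C[C:1]1=[N:2][CH2:9][C@:4]2(C)C[C@H:3]12`

The hydrogen member: `[CH:1]#[N+:2][CH2-:9].C[C:4]1=[CH:3]C1>>C[C@@:4]12C[C@@H:3]1[CH:1]=[N:2][CH2:9]2`

Taken from left to right as drawn, each of the two reactions is a 1,3-dipolar cycloaddition of a nitrile ylide to an alkene.

The methyl member and the hydrogen member share one alkene on the left-hand side: a three-membered carbon ring with its double bond between C3 and C4 and a methyl group on C4. Beside it stands the nitrile ylide, with C1 as the nitrile carbon, the positive charge on N2 and the negative charge on the methylene end C9. The right-hand side of each reaction is a single uncharged molecule, in which a five-membered ring of C1, N2, C9, C4 and C3 is fused to the three-membered ring. Two bonds are new: C1-C3 and C9-C4. C3-C4 drops to a single bond, and the carbon-nitrogen triple bond of the ylide becomes a double bond. The one group changed is on C1: a methyl group in the methyl member, a hydrogen atom in the hydrogen member. On both sides of each reaction it sits on C1, an atom whose bonds change.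

Which member has the lower, that is the more negative, reaction energy is said only for differences above 1.0 kcal/mol; the level B3LYP-D3(BJ)/def2-SVP and electronic energy are common to the four reaction energies; either member's reaction energy is a difference between the separate, relaxed molecules of the two sides: right-hand side less left-hand side; structures are not part of the comparison: reactants and products are the gas-phase ones in both media.

The methyl member has a reaction energy of -95.6 kcal/mol in the gas phase, the hydrogen member one of -94.1 kcal/mol; the difference comes to 1.5 kcal/mol, and the lower value belongs to the methyl member.

The methyl member's reaction energy in a conductor-like polarizable continuum model of acetonitrile amounts to -95.7 kcal/mol, the hydrogen member's to -93.7 kcal/mol: a difference of 2.0 kcal/mol, and the methyl member lies lower.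

The difference, the hydrogen member's reaction energy less the methyl member's, is itself a reaction energy: that of a formal exchange, the hydrogen member's reaction run forwards and the methyl member's run backwards.

The shifts from the gas phase to the conductor-like model of acetonitrile are -0.1 kcal/mol (the methyl member) and +0.4 kcal/mol (the hydrogen member); the difference was +1.5 kcal/mol and becomes +2.0 kcal/mol: a change of 0.5 kcal/mol.

From 315 reactions of this class 328 pairs were formed and counted: a pair's difference changes by a median of 0.4 kcal/mol, against 0.5 kcal/mol for a reaction energy alone, both as sizes; in eight pairs out of ten the change is 0.7 kcal/mol or less; 225 pairs can be ranked in the gas phase, and in the conductor-like model of acetonitrile the ranking is unchanged in 216, reversed in none and lost, as too close, in 9; the pairs counted for the class include this pair.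

Looking ahead to the next pair of this class, the difference in the gas phase is kept as the estimate in the conductor-like model of acetonitrile, with 0.7 kcal/mol either way covering eight cases out of ten; in 216 of the 225 ranked pairs the lower member stays the same; one reaction energy alone shifts by 0.5 kcal/mol in the median, more than the 0.4 kcal/mol of a difference but short of double; the 0.7 kcal/mol reflects how the differences scatter, not how accurate the continuum model is.

This pair's own difference changes by 0.5 kcal/mol between the two settings, within the rule's 0.7 kcal/mol; the ranking is the same both times: the methyl member lies lower in the gas phase and in the conductor-like model of acetonitrile.

How often such an estimate holds was counted on some computed cases of the class; for further cases it may hold less often.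

With the geometries unchanged, a better level, ωB97M-V/def2-TZVP, gives gas-phase reaction energies of -102.6 kcal/mol for the methyl member and -100.6 kcal/mol for the hydrogen member.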